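Let us begin with what the forecaster could see: the structures, the bonds that change, the level and the medium. It could see no number of the calculation. We put the step on the board as drawn: `C(N[C@H]1[C@@H](CC[N:3](C1)CCC[CH2:4][Br:2])c1cc(F)ccc1)(=O)c1ccc(cn1)-c1c(cnn1C)Br>>C1[N+:3]2(C[C@H]([C@H](c3cccc(c3)F)CC2)NC(=O)c2ccc(-c3c(cnn3C)Br)cn2)[CH2:4]CC1.[Br-:2]`.

As drawn, the step is a displacement of bromide by an amine of the same chain, which closes a ring.

Let us read the drawing slowly. The reactant has a six-membered ring with one nitrogen in it. That nitrogen is N3, and it carries a chain of four carbons that ends in C4, with Br2 on C4. The same ring also bears an amide nitrogen and a fluorophenyl group. A second bromine sits on the methylated pyrazole ring, and it stays in place. The product has a new five-membered ring. N3 carries a formal positive charge there, and Br2 leaves as bromide. In this step N3-C4 forms and C4-Br2 breaks.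

What did the forecaster make of this? The forecaster reasoned that two neutral groups would become an ion pair, at a cost in energy. It judged that a nucleophilic amine, a primary carbon and a good leaving group should ease the step. It reasoned that the amide hydrogen could reach towards the developing bromide and offset part of that cost. The forecaster concluded that the barrier should lie where these claims balance. It expected the separating charges to push the transition state towards the product side. The forecaster expected N3-C4 to be fairly advanced at the transition state. It expected C4-Br2 to be stretched beyond its normal length.

Now we turn to the calculation. Both energies and geometries were taken from OrbMol v2 (a neural network potential). For everything below, numbers mean gas-phase electronic energy, measured from the starting minimum, unless noted.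

How high is the step, then? We find a 24.5 kcal/mol barrier. The blind guess of 23.0 kcal/mol for the barrier lies 1.5 kcal/mol under the calculated value. For the balance of the step, we write down a reaction energy of 0.0 kcal/mol between the path's two minima, the products lying together as an ion pair. The path was followed from a single initial conformer.

Next come the two changing bonds, and bond orders are Wiberg values, taken from GFN2-xTB. The saddle point has an N3-C4 bond order of 0.35 in the transition state and a C4-Br2 bond order of 0.53. For the lengths we take two reference values onto the board, C4-Br2 at 1.95 Å at the reactant end of the path and N3-C4 at 1.51 Å at the path's product end. The computed saddle point shows N3-C4 of length 1.99 Å at the saddle point. The forecast of 2.02 Å for N3-C4 is 0.03 Å longer than the calculated value. For the breaking bond, the same structure has C4-Br2 of length 2.52 Å at the transition state. The forecast of 2.60 Å for C4-Br2 is 0.08 Å longer than the calculated value. The potential was fitted to ωB97M-V with def2-TZVPD.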